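Start with me at the reactant end of the path, before any bond has started to change. You have two molecules in front of you, and this is the whole reaction as drawn: `FC(F)[C:7]#[CH:6].C[BH:4]C>>C[B:4](C)[C:7](C(F)F)=[CH2:6]`. As drawn, from left to right, this step is a hydroboration of an alkyne by a free monomeric borane, boron and hydrogen adding to one side over four centres.

What is the alkyne? It is `FC(F)[C:7]#[CH:6]`, a chain of three carbons. C6 is the terminal carbon of the triple bond and bears one hydrogen. C7 is the inner carbon of that triple bond, and it bears a difluoromethyl group: a carbon with two fluorines and one hydrogen on it. So the two alkyne carbons differ as drawn: one has a hydrogen as its substituent, the other has the fluorinated group.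

And the borane? It is `C[BH:4]C`. B4 bears two methyl groups and the hydrogen H4, which gives boron three neighbours. Neither molecule carries a formal charge.

Now read across the arrow. Which bonds must change? Two bonds form and one breaks. C7-B4 forms, and this joins boron to the carbon that bears the difluoromethyl group. C6-H4 forms, and this puts the hydrogen from the borane on the terminal carbon. B4-H4 breaks. These four atoms, C7, C6, B4 and H4, are the four centres of the step. What becomes of the link between the two alkyne carbons? C7-C6 is drawn triple on the left of the arrow and double on the right.

What do you find at the product end? You find one molecule, `[CH2:6]=[C:7]([B:4](C)C)C(F)F`. Where does each group sit in it? C7 now bears the boron, the difluoromethyl group and the double bond to C6. C6 has become a methylene end, with two hydrogens on it: its original one and the former H4. B4 keeps both methyl groups, and the two fluorines stay on their carbon.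

How far a bond has come means the share that it has made of its change in Wiberg bond order between the path's two ends; energies are electronic, at B3LYP-D3(BJ)/def2-SVP, in the gas phase, counted from the complex of the two partners. 6.7 kcal/mol up to the saddle point, -55.3 kcal/mol from end to end of the path. The saddle point has C7-B4 at 1.91 Å (bond order 0.42), C6-H4 at 1.99 Å (bond order 0.07) and B4-H4 at 1.24 Å (bond order 0.82). The 92 steps of its class, computed alike, have a median of 28% for how far the three forming and breaking bonds have come at the saddle point, and eight of ten lie between 21% and 34%; here it is 21% on the mean: this step lies at the lower edge of that span, within a point of its end. Of these steps the half with a reaction energy of -48.9 kcal/mol or under has its saddle points at a median of 26%, the other half at 29%: 3 points apart, the more downhill half the less far along, but step by step the tie is weak (a correlation of +0.27 between reaction energy and progress; under +0.50): in this class the two halves do not part clearly; this step is of the more downhill half. Beside two other classes computed alike, from the most downhill on, each with its median reaction energy and the median of how far the bonds have come at its saddle points: this step's own class, 92 steps: -48.9 kcal/mol, 28%; 170 steps of the kind a loss of carbon dioxide from a beta-lactone ([2+2] cycloreversion to an alkene): -14.9 kcal/mol, 59%; 494 steps of the kind a retro-hetero-Diels-Alder loss of carbon dioxide from a 3,6-dihydro-2-pyranone to a diene: -0.4 kcal/mol, 53%. Eight of ten or more of the steps of this step's class keep within 7 points of its median; allow for as much on a next step of the class.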